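`CCC[C:5]#[N+:7][S-:2].CS[CH:1]=[CH2:3]>>CCC[C:5]1=[N:7][S:2][C@H:1](SC)[CH2:3]1`

`CCC[C:5]#[N+:7][S-:2].C[Se][CH:1]=[CH2:3]>>CCC[C:5]1=[N:7][S:2][C@H:1]([Se]C)[CH2:3]1`

As drawn, from left to right, either reaction is a 1,3-dipolar cycloaddition of a nitrile sulfide to an alkene.

The methylthio member and the methylseleno member start from the same nitrile sulfide: a propyl group sits on C5, C5 is triple-bonded to N7, and N7 is bonded to S2. N7 carries the formal positive charge and S2 the formal negative charge. The partner in each member is a small alkene with its double bond between C1 and C3, and C3 is a bare methylene end. The bond changes are the same in both members. Two bonds form, C5-C3 and S2-C1. No bond breaks outright: C5-N7 drops to a double bond, and C3-C1 drops to a single bond. The one group that is changed stands on C1, an atom that gains a bond. It is the methylthio group in the methylthio member and the methylseleno group in the methylseleno member, so the atom attached to C1 is sulfur in the one and selenium in the other. The product of each member is a five-membered ring of three carbons, one nitrogen and one sulfur, with nitrogen and sulfur side by side. The propyl group stays on C5, and C1 keeps its hydrogen and the changed group.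

Each structure is the one optimised at B3LYP-D3(BJ)/def2-SVP, whatever the level of its energy; the barriers are told in electronic energy, in the gas phase; gaps of 1.0 kcal/mol or less are left uncalled; for either member a barrier is the height above the separated molecules.

The barriers at M06-2X/def2-TZVP are 8.0 kcal/mol for the methylthio member and 10.1 kcal/mol for the methylseleno member; the gap is 2.1 kcal/mol, and the lower barrier is the methylthio member's.

At ωB97M-V/def2-TZVP the calculation gives 7.3 kcal/mol for the methylthio member and 8.9 kcal/mol for the methylseleno member: the two lie 1.6 kcal/mol apart, and the methylthio member has the lower barrier.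

Going from M06-2X/def2-TZVP to ωB97M-V/def2-TZVP, the barrier of the methylthio member moves by -0.7 kcal/mol, that of the methylseleno member by -1.2 kcal/mol; taken as the methylseleno member's barrier less the methylthio member's, the gap is +2.1 kcal/mol at M06-2X/def2-TZVP and +1.6 kcal/mol at ωB97M-V/def2-TZVP, a move of 0.5 kcal/mol.

Over 1,039 counted pairs, made of 586 reactions of this class, barriers move by 1.3 kcal/mol in the median, gaps by 0.3 kcal/mol, each taken without its sign; in eight of ten pairs the gap moves by 0.5 kcal/mol at most; counted over the 696 pairs whose gap is called at M06-2X/def2-TZVP: the same order at ωB97M-V/def2-TZVP in 641, the other order in none, too close to call in 55; the count holds this pair too.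

If a further pair of this class is in question, the gap at ωB97M-V/def2-TZVP is estimated as the gap at M06-2X/def2-TZVP, plus or minus 0.5 kcal/mol in eight cases of ten; a single barrier is another matter: its median move, 1.3 kcal/mol, is at least twice the gap's, 0.3 kcal/mol; the 0.5 kcal/mol comes from the spread of the gaps' moves and holds nothing of the error of either level.

This pair's own move of the gap, 0.5 kcal/mol, lies within the 0.5 kcal/mol of eight in ten; the order of the two holds, with the methylthio member the lower at M06-2X/def2-TZVP as at ωB97M-V/def2-TZVP.

How often such an estimate holds was counted on some computed cases of the class; for further cases it may hold less often.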